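A: On seeing `COC(=O)[C@@]1(F)C[C@H:4]2[CH:8]=[CH:7][C@@H:3]1[C:1](=O)[O:2]2>>O=[C:1]=[O:2].COC(=O)[C@@]1(F)C[CH:4]=[CH:8][CH:7]=[CH:3]1`, the forecaster thought that the bridging lactone should leave as carbon dioxide and that the six-membered ring should end up as a cyclohexadiene.

B: The step drawn here, read from left to right, is a retro-Diels-Alder loss of carbon dioxide from the bicyclic adduct of a 2-pyrone and an alkene.

A: Read the drawing with me. C1 is the carbonyl carbon of the bridge and O2 its ring oxygen. The bridge spans C3 and C4, two ring carbons that flank the double bond C7-C8. The fluorine and the ester group stand on the ring carbon next to C3.

B: What has to change?

A: C3-C1 and C4-O2 break. C3-C7 and C8-C4 rise to double bonds, C7-C8 drops to a single bond, and O2-C1 rises to a double bond in the carbon dioxide.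

B: Which of the two breaking bonds did the forecaster single out?

A: The forecaster reasoned that C4-O2 was the weaker and more polarized bond. It reasoned that the carbonyl developing at C1 would be stabilized as O2 departed. So C4-O2 should stretch further than C3-C1 at the transition state.

B: And the position of the transition state along the path?

A: The forecaster argued that the step would be strongly exergonic once the gas formed, so the transition state should come early.

B: What did it expect for the barrier?

A: The forecaster judged that the very stable carbon dioxide and the entropy of a released gas should drive the step. It thought that the entropic gain should lower the barrier somewhat.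

B: Now to the calculation, with the geometry. What does the saddle point show?

A: The optimised structure has a single imaginary frequency of 539i cm-1. For C3-C1 it has a C3-C1 distance of 1.53 Å at the reactant end of the path and a C3-C1 distance of 1.81 Å at the transition state. The forecast of 2.15 Å for C3-C1 came out 0.34 Å too long.

B: Now the carbon-oxygen bond.

A: Here the calculation places a C4-O2 distance of 1.45 Å at the reactant end of the path and a C4-O2 distance of 2.15 Å at the transition state. The forecast of 2.25 Å for C4-O2 came out 0.10 Å too long, which counts as a hit.

B: How is the motion shared in the imaginary mode?

A: Of the stretching of the two breaking bonds in the imaginary mode, C3-C1 makes up 63%.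

B: And how far has each breaking bond come?

A: For the measure, by bond order is meant the Wiberg bond order in the IAO basis, by charge the IAO charge, at B3LYP-D3(BJ)/def2-SVP. The bond order of C3-C1 at the transition state, 0.57, is larger than that of C4-O2, 0.29.

B: And as a share of the whole change?

A: C3-C1 has made 39% of its change in bond order at the transition state, and C4-O2 has made 68% of its change in bond order. The two breaking bonds have made 53% of their change in bond order on average. The blind forecast that the transition state would be early does not hold: the transition state is central.

B: What about the bonds of the ring?

A: The saddle point carries a bond order of 1.25 for C3-C7 at the transition state, a bond order of 1.40 for C8-C4 and a bond order of 1.48 for C7-C8. In the bridge stands a bond order of 1.51 for O2-C1.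

B: How does the path run?

A: The path runs in one stage, and along the path C4-O2 changes before C3-C1. The calculation also assigns a synchronicity of 0.72 at the transition state.

B: That leaves the energies.

A: Here the level is PBE0-D3(BJ)/def2-SVP//B3LYP-D3(BJ)/def2-SVP in the gas phase, energies are told in free energy (low modes after Grimme, 1 atm) and a barrier is measured from the reactant at its lowest located minimum, save where something else is named. For the whole step the calculation arrives at a reaction energy of -12.0 kcal/mol between the separate, relaxed molecules of the two sides, in free energy (low modes after Grimme, 1 atm) at PBE0-D3(BJ)/def2-SVP//B3LYP-D3(BJ)/def2-SVP in the gas phase.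

B: And the climb to the saddle point?

A: The path has to clear a 32.8 kcal/mol barrier above the reactant at its lowest located minimum, in free energy (low modes after Grimme, 1 atm) at PBE0-D3(BJ)/def2-SVP//B3LYP-D3(BJ)/def2-SVP in the gas phase. The blind forecast of 30.0 kcal/mol for the barrier in free energy (low modes after Grimme, 1 atm) above the reactant at its lowest located minimum at PBE0-D3(BJ)/def2-SVP//B3LYP-D3(BJ)/def2-SVP in the gas phase came out 2.8 kcal/mol too low. PBE0-D3(BJ)/def2-SVP puts this step's reaction energy too high: on the same geometries ωB97M-V/def2-TZVP gives -18.5 kcal/mol in free energy.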